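What happens to the bonds in `CC[C@@:6]1(C2CC2)[CH2:9][C:5](=O)[O:8]1>>CC[C:6](C1CC1)=[O:8].O=[C:5]=[CH2:9]`, and how far does the barrier depend on the kind of calculation behind it?

Begin with the bonds that have to change. C9-C6 and O8-C5 have to break, while C9-C5 and C6-O8 remain as links between their atoms and each rises to a double bond. As drawn, from left to right, this step is a [2+2] cycloreversion of a beta-lactone to a ketene and a carbonyl compound.

Now take the reactant atom by atom. `CC[C@@:6]1(C2CC2)[CH2:9][C:5](=O)[O:8]1` is a ring of four atoms: C6, C9, C5 and O8, in that order, with O8 closing back onto C6. C5 is the carbonyl carbon of the ring, and it carries an unlabelled oxygen outside the ring. O8 is the ring oxygen, with single bonds to C5 and C6. C9 is a methylene group between C5 and C6. C6 bears an ethyl group and a cyclopropyl group besides O8 and C9, and it is a stereocentre as drawn. The two bonds that break lie opposite each other in the ring and share no atom. The other two sides of the ring are C9-C5 and C6-O8. The ethyl group and the cyclopropyl group stand unchanged on both sides of the arrow.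

The ring of four atoms is gone in the products. One is the ketone `CC[C:6](C1CC1)=[O:8]`, where C6 has a double bond to O8 and keeps its ethyl and cyclopropyl groups. The other is the ketene `O=[C:5]=[CH2:9]`, where C5 has double bonds to C9 and to its own oxygen, and C9 is a methylene end.

The geometries come from B3LYP-D3(BJ)/def2-SVP; the barriers, electronic energies in the gas phase, count from the reactant at its lowest located minimum. Between M06-2X/def2-TZVP and ωB97M-V/def2-TZVP this step's barrier moves by +1.0 kcal/mol: from 51.9 kcal/mol to 52.9 kcal/mol. Its class, 161 steps computed alike, has a median of +0.7 kcal/mol for that change, with eight of ten from +0.1 kcal/mol to +1.6 kcal/mol: this step lies inside that span. The barrier at M06-2X/def2-TZVP with the class's median added came within 0.9 kcal/mol of the barrier at ωB97M-V/def2-TZVP in eight of ten or more of these steps: allow for as much on a next step of the class. For this step too the sum came within the allowance: 52.6 kcal/mol, 0.3 kcal/mol from its barrier at ωB97M-V/def2-TZVP.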